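The bonds to be made can be read from the drawing `C[CH:2]=[N+:7]=[N-:5].c1cc(C[C:6]#[CH:4])co1>>C[C@@H:2]1[N:7]=[N:5][CH:4]=[C:6]1Cc1ccoc1`: C2-C6 and N5-C4. C2 and N5 are the two ends of the diazo unit in `C[CH:2]=[N+:7]=[N-:5]`, and C6 and C4 are the two carbons of the alkyne in `[CH:4]#[C:6]Cc1ccoc1`. C2-N7 drops to a single bond, and C6-C4 goes from a triple bond as drawn to a double bond. C2, N7, N5, C4 and C6 end up in a ring of five atoms.

What has been changed between the two reactions? A methyl group stands on C2, an atom that gains a bond. The second member has hydrogen there, `[CH2:2]=[N+:7]=[N-:5]` in place of `C[CH:2]=[N+:7]=[N-:5]`, and the alkyne partner is identical. Two things have to be known. Does the group on a reacting atom touch the barrier at all, and in which direction? And does a change at C2 reach only the bond that C2 makes, or the other new bond as well?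

Energies need a convention: unless something else is named, an energy here is an electronic energy at ωB97M-V/def2-TZVP on geometries from B3LYP-D3(BJ)/def2-SVP in the gas phase and a barrier is counted from the separated molecules. Going from the hydrogen member to the methyl member lowers the barrier in electronic energy above the separated molecules at ωB97M-V/def2-TZVP//B3LYP-D3(BJ)/def2-SVP in the gas phase by 2.7 kcal/mol, from 16.4 kcal/mol to 13.7 kcal/mol.

That figure is one energy, and the structures behind it are still to be examined. Where on the path does each saddle point sit? The transition state is early in both members.

The methyl group stands on C2. The bond to measure next is C2-C6. The methyl member has C2-C6 at 2.27 Å at the transition state of the methyl member, and the hydrogen member shows C2-C6 at 2.24 Å at the transition state of the hydrogen member.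

What of N5-C4, at the other end of the forming ring, and how evenly do the two new bonds change? Those questions need a definition: the bond orders are of Wiberg's kind, in the IAO basis, at B3LYP-D3(BJ)/def2-SVP. With that in hand, the two members are about the same in the N5-C4 distance, the mean share of their change in bond order that the two forming bonds have made and the synchronicity, all at the transition state.

Where does each step end? The methyl member arrives at `C[C@@H]1N=NC=C1Cc1ccoc1`, the hydrogen member at `C1=C(Cc2ccoc2)CN=N1`. For these two end points, the reaction energy in electronic energy between the separate, relaxed molecules of the two sides at ωB97M-V/def2-TZVP//B3LYP-D3(BJ)/def2-SVP in the gas phase for the hydrogen member, -57.3 kcal/mol, is higher than that for the methyl member, -59.9 kcal/mol.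

One check remains for a sceptic: what do the two barriers look like at the level of the geometries themselves? The barrier in electronic energy above the separated molecules at B3LYP-D3(BJ)/def2-SVP in the gas phase for the methyl member, 10.3 kcal/mol, is lower than that for the hydrogen member, 12.9 kcal/mol.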